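How high is the barrier for this step, and how far apart are the reacting carbons at its transition state?

Look at the drawing first: `C([CH:8]=[CH2:2])Oc1[c:7]c(Br)cc(/C=C2/C(N(C(S2)=O)CC(CC)CC)=O)c1O>>c1c(Br)[c:7]2c(OC[C@H:8]2[CH2:2])c(c1/C=C1\SC(=O)N(C1=O)CC(CC)CC)O`. C7 is the ring carbon with the open valence. One ring neighbour of C7 bears the bromine, and the other bears the allyloxy chain. C8 is the inner alkene carbon of that chain, and C2 is its terminal carbon. The new bond is C8-C7, and C2-C8 becomes single. The change drawn is an attack of an aryl radical on an allyl group that makes a five-membered ring.

From the structures one would expect a very reactive aryl radical. The forecaster expected the main cost to lie in the loss of the pi bond and the bending of the tether. The forecaster judged that the bromine would make the radical slightly more electrophilic. It expected the transition state to be early, with the forming bond long. The forecaster thought that the short tether would bring the atoms somewhat closer than in an intermolecular addition.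

Now to the transition state itself. The computed structure has C8-C7 measuring 2.33 Å in the transition state and C2-C8 measuring 1.34 Å at the transition state. In the reactant, the alkene bond shows C2-C8 measuring 1.32 Å at the reactant end of the path. On the forming bond, the blind forecast of 2.30 Å for C8-C7 at the saddle point ended up 0.03 Å too short.

So how high is the climb? A word on the terms comes first: the scale is gas-phase electronic energy, from the minimum at the start of the path. Structures and energies are those of OrbMol v2, which is a neural network potential. The computation gives a barrier of 2.2 kcal/mol. The blind guess of 5.0 kcal/mol for the barrier came out 2.8 kcal/mol too high. A single starting conformer lies behind the barrier.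

And where does the step finish? The product has C8-C7 measuring 1.52 Å at the path's product end and C2-C8 measuring 1.48 Å at the product end of the path. For the whole step, the computation finds a reaction energy of -33.5 kcal/mol, from start to end of the path. The potential was trained to match ωB97M-V with def2-TZVPD.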